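Look with me at what sits on the reacting atoms of this one molecule: `C/[C:8](N)=[CH:2]/C[C:5](=O)[NH2:7]>>C[C:8](N)([C@@H:2]1C[C:5]1=O)[NH2:7]`. The steps classed with this one are steps that start from one molecule, taken from two public data sets and computed anew; they share one pattern of bonds with it: a carbon-carbon bond forms, a carbon-nitrogen bond forms, a carbon-nitrogen bond breaks and a carbon-carbon double bond becomes a single bond. In the steps of one class the same bonds change and the same ones share an atom; the members have at most 10 non-hydrogen atoms.

What do you see at C8? It carries a methyl group and an amino group, and a double bond joins it to C2. And at C2? One hydrogen and a methylene group. That methylene group links C2 to C5, the carbonyl carbon of a primary amide, and the amide nitrogen, with its two hydrogens, is N7. You are reading an open chain with the double bond at one end and the amide at the other. Now, which bonds change? Keep your eye on N7: C5-N7 breaks and C8-N7 forms. At C5 the new bond is C5-C2. C8-C2 drops to a single bond. Where do the reacting atoms stand at the saddle point? C2, C8, N7 and C5 form a ring of four atoms there. And what is new in the product? You find a three-membered ring of C2, C5 and the methylene carbon, with the carbonyl group on C5, and C8 now bears two amino groups.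

In this class one molecule passes through the saddle point; level, geometries and harmonic frequencies: B3LYP-D3(BJ)/def2-SVP, gas phase; both barriers count from the minimum at the reactant end of the path. Vibrations keep half a quantum each even at absolute zero: the zero-point energy; its change on the way to the saddle point goes into the barrier. This step has an electronic barrier of 75.5 kcal/mol; with zero-point energy it stands at 73.6 kcal/mol: a correction of -1.9 kcal/mol. Counted over 180 of the class's steps, the correction has a median of -2.0 kcal/mol; the middle four fifths reach from -3.8 kcal/mol to -1.2 kcal/mol; the step told here lies inside that range. The rule to carry over: electronic barrier less 2.0 kcal/mol gives the barrier with zero-point energy, within 1.8 kcal/mol for at least four in five counted steps. Applied here the rule yields 73.5 kcal/mol, the calculation 73.6 kcal/mol; that leaves 0.1 kcal/mol, which is inside the margin.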